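In `C[C:1](=O)[O:9]/[C:5](C)=[N:3]/C1CCCC1>>C[C:1](=O)[N:3](C1CCCC1)[C:5](C)=[O:9]`, O9 bears an acetyl group through its carbonyl carbon, C1, and C5 bears O9, a methyl group and a double bond to N3, whose other substituent is a cyclopentyl group, a five-membered carbon ring. As drawn, from left to right, this step is a Mumm rearrangement. The reactant has one carbonyl group, at C1, and O9 links C1 to C5 through two single bonds. N3 carries no hydrogen. O9 and N3 are both attached to C5, which places C1 three bonds from N3 along the chain. In the step, N3-C1 forms and O9-C1 breaks, and C1 passes from O9 to N3. At C5, C5-O9 rises to a double bond and C5-N3 drops to a single bond. The product is an imide: N3 holds three carbons, namely C1, C5 and the attached ring carbon of the cyclopentyl group. C1 and C5 each carry a methyl group and a carbonyl oxygen, and O9 is the carbonyl oxygen of C5. Barriers are told in electronic energy, at B3LYP-D3(BJ)/def2-SVP; no structure was relaxed in a solvent model: each such model acts on the gas-phase geometries as they are; a barrier is counted from the reactant at its lowest located minimum. For this step the calculation gives a barrier of 15.6 kcal/mol in a conductor-like polarizable continuum model of acetonitrile and of 15.4 kcal/mol in the SMD (solvation model based on density) continuum model of acetonitrile: a change of -0.2 kcal/mol. Among the steps counted for the class, 155 in all, the shift of the barrier has -0.5 kcal/mol as its median and -0.8 kcal/mol to -0.3 kcal/mol as the span of eight in ten; this step is one of the counted; it lies above that span. Should a further step of the class come up, the class's rule gives that step's barrier in the SMD model of acetonitrile as the one in the conductor-like model of acetonitrile less 0.5 kcal/mol; the margin on that is 0.3 kcal/mol, the farthest that the span runs from its median; the margin takes up the spread of the shift: how near a continuum model comes to a real solvent is another matter; with 0.3 kcal/mol of margin on 0.5 kcal/mol, eight cases of ten share the sign of the shift, while its size runs from -0.8 kcal/mol to -0.3 kcal/mol. Taking this step as the case, 15.6 kcal/mol less 0.5 kcal/mol is 15.1 kcal/mol, while the SMD model of acetonitrile gives 15.4 kcal/mol; the gap, 0.3 kcal/mol, lies inside the margin; the barrier in the conductor-like model of acetonitrile, left as it is, lies 0.2 kcal/mol from the value computed in the SMD model of acetonitrile: nearer than the rule's estimate; a step past the span's end nearer the median may still be inside the margin, which goes by the longer side.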